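I start with what hangs on the atoms that react in `CC/[N+:6]([O-:3])=[CH:1]/c1ccccc1.FC(F)(F)[C:7]#[CH:2]>>CC[N:6]1[O:3][C:7](C(F)(F)F)=[CH:2][C@@H:1]1c1ccccc1`. C1 is a carbon with a phenyl ring and one hydrogen on it, and it is double-bonded to N6. N6 carries an ethyl group and the oxygen O3, and it has the formal positive charge, while O3 has the formal negative charge. The other partner is a small terminal alkyne: C2 carries one hydrogen, and its neighbour C7 carries the trifluoromethyl group. The step drawn here, read from left to right, is a 1,3-dipolar cycloaddition of a nitrone to an alkyne.

Reading across the arrow, two new bonds form, C1-C2 and O3-C7. C1-N6 drops to a single bond. C2-C7, a triple bond on the left, is a double bond on the right. The product `CCN1OC(C(F)(F)F)=C[C@@H]1c1ccccc1` is a five-membered ring with nitrogen and oxygen side by side, the phenyl ring on the carbon next to nitrogen, and the trifluoromethyl group on the carbon next to oxygen.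

Anyone planning this reaction wants to know where the top of the climb stands, how high it is, and what the two new bonds look like on the way. To keep the numbers straight, unless the sentence names something else, read every energy as electronic energy at B3LYP-D3(BJ)/def2-SVP in the gas phase and every barrier as measured from the complex of the two partners. For the bonds, the bond orders are of Wiberg's kind, in the IAO basis.

Now the path, from the reactant end. Where on the way does the transition state lie? The transition state comes at 44% of the stretch of the path in which the bonds change. How high is the climb to it? The calculation finds a 14.9 kcal/mol barrier at B3LYP-D3(BJ)/def2-SVP in the gas phase, in electronic energy, above the complex of the two partners. Beside it stands a 16.9 kcal/mol barrier at ωB97M-V/def2-TZVP//B3LYP-D3(BJ)/def2-SVP in the gas phase, in electronic energy, above the complex of the two partners. How far have the forming bonds come at that point? The two forming bonds have made 33% of their change in bond order at the transition state, on average: by that measure (under 40% early, over 60% late) it is early; where it lies on the way, in per cent of the stretch, is another measure. The path runs in one stage.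

Keep an eye on C1-C2 and O3-C7: at 51% of the stretch of the path in which the bonds change, the electronic energy at B3LYP-D3(BJ)/def2-SVP in the gas phase is 14.4 kcal/mol above the complex of the two partners, with C1-C2 at 2.11 Å (bond order 0.43), O3-C7 at 1.95 Å (0.43). Then come C1-C2 and O3-C7 once more: at 99% of that stretch the energy is -25.9 kcal/mol, with C1-C2 at 1.58 Å (bond order 0.95), O3-C7 at 1.42 Å (0.99).

The point at 99% of that stretch is not the path's end: its energy stands 13.0 kcal/mol above the minimum at the product end of the path. The step as a whole has a -38.9 kcal/mol reaction energy at B3LYP-D3(BJ)/def2-SVP in the gas phase, in electronic energy, between the minima at the two ends of the path.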